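Drawn as `CC/[CH:8]=[CH:4]/[C:6](C)=[CH2:7].NC(=O)[CH:1]=[CH2:5]>>CC[C@@H:8]1[CH:4]=[C:6](C)[CH2:7][CH2:5][C@H:1]1C(N)=O`, the step forms two new bonds, C7-C5 and C8-C1. On one partner, C4-C8 drops to a single bond, C7-C6 drops to a single bond, and C6-C4 rises to a double bond. On the other partner, C5-C1 drops to a single bond. C7 ends up joined to C5 and C8 to C1, so a six-membered ring closes in `CC[C@@H:8]1[CH:4]=[C:6](C)[CH2:7][CH2:5][C@H:1]1C(N)=O`, which carries the carbamoyl group on C1, the ethyl group on C8 and the methyl group on C6.

The step drawn here, read from left to right, is a Diels-Alder reaction.

The saddle point of this step and the minima on both sides were optimised at B3LYP-D3(BJ)/def2-SVP. At that saddle point the reacting atoms form a ring of six atoms, and its shape is exo, with the amide carbonyl group s-cis to the reacting C5-C1 double bond. Every other level met in this paragraph is a single point on those optimised structures. How high is the barrier at the level of the geometry? What does each of the other levels give for the barrier, and what for the reaction energy?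

What follows is electronic energy at B3LYP-D3(BJ)/def2-SVP in the gas phase, with each barrier counted from the separated molecules, wherever nothing else is named. For the level of the geometry, the calculation arrives at a barrier that comes to 9.1 kcal/mol in electronic energy above the separated molecules at B3LYP-D3(BJ)/def2-SVP in the gas phase. The step as a whole comes with a reaction energy that comes to -45.4 kcal/mol in electronic energy between the separate, relaxed molecules of the two sides at B3LYP-D3(BJ)/def2-SVP in the gas phase.

The first single point returns a barrier that comes to 18.1 kcal/mol in electronic energy above the separated molecules at B3LYP/6-31G(d)//B3LYP-D3(BJ)/def2-SVP in the gas phase. With B3LYP-D3(BJ)/def2-SVP as the reference, B3LYP/6-31G(d)//B3LYP-D3(BJ)/def2-SVP gives a barrier, counted from the separated molecules, that is 9.0 kcal/mol higher, in electronic energy in the gas phase. Across the whole step it has a reaction energy that comes to -36.2 kcal/mol in electronic energy between the separate, relaxed molecules of the two sides at B3LYP/6-31G(d)//B3LYP-D3(BJ)/def2-SVP in the gas phase.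

The second and third single points keep the basis set of the geometry's own level and change the method. The second yields a barrier that comes to 7.3 kcal/mol in electronic energy above the separated molecules at PBE0-D3(BJ)/def2-SVP//B3LYP-D3(BJ)/def2-SVP in the gas phase. With B3LYP-D3(BJ)/def2-SVP as the reference, PBE0-D3(BJ)/def2-SVP//B3LYP-D3(BJ)/def2-SVP gives a barrier, counted from the separated molecules, that is 1.8 kcal/mol lower, in electronic energy in the gas phase. Reactants and product are separated there by a reaction energy that comes to -55.4 kcal/mol in electronic energy between the separate, relaxed molecules of the two sides at PBE0-D3(BJ)/def2-SVP//B3LYP-D3(BJ)/def2-SVP in the gas phase.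

For the third, the computed result is a barrier that comes to 13.1 kcal/mol in electronic energy above the separated molecules at ωB97X-D/def2-SVP//B3LYP-D3(BJ)/def2-SVP in the gas phase. With B3LYP-D3(BJ)/def2-SVP as the reference, ωB97X-D/def2-SVP//B3LYP-D3(BJ)/def2-SVP gives a barrier, counted from the separated molecules, that is 4.0 kcal/mol higher, in electronic energy in the gas phase. Its counterpart for the whole step is a reaction energy that comes to -53.3 kcal/mol in electronic energy between the separate, relaxed molecules of the two sides at ωB97X-D/def2-SVP//B3LYP-D3(BJ)/def2-SVP in the gas phase.

The fourth single point has a basis set of its own. It brings a barrier that comes to 14.4 kcal/mol in electronic energy above the separated molecules at M06-2X/6-311+G(d,p)//B3LYP-D3(BJ)/def2-SVP in the gas phase. With B3LYP-D3(BJ)/def2-SVP as the reference, M06-2X/6-311+G(d,p)//B3LYP-D3(BJ)/def2-SVP gives a barrier, counted from the separated molecules, that is 5.3 kcal/mol higher, in electronic energy in the gas phase. The whole step then stands at a reaction energy that comes to -46.1 kcal/mol in electronic energy between the separate, relaxed molecules of the two sides at M06-2X/6-311+G(d,p)//B3LYP-D3(BJ)/def2-SVP in the gas phase.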